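`C1CC1[C:5]1=[CH:9][CH:4]=[CH:8][C@@H:7]1[SiH3:3]>>C1CC1[C:5]1([SiH3:3])[CH:7]=[CH:8][CH:4]=[CH:9]1`

`F[C:5]1=[CH:9][CH:4]=[CH:8][C@H:7]1[SiH3:3]>>F[C:5]1([SiH3:3])[CH:9]=[CH:4][CH:8]=[CH:7]1`

The pair shown is made of two reactions of a single class: from left to right as drawn, a [1,5]-sigmatropic shift of a silyl group around a cyclopentadiene ring each time.

The cyclopropyl member and the fluoro member share the ring carbons C5, C9, C4, C8 and C7 and the silyl group Si3. On the left-hand side of each reaction stands a cyclopentadiene with Si3 on C7. On the right-hand side stands a cyclopentadiene with Si3 on C5. The right-hand side has the new bond Si3-C5, and Si3-C7 is lost. In the ring, C7-C8 and C9-C4 rise to double bonds, while C5-C9 and C4-C8 drop to single bonds. The one group changed is the group on C5: a cyclopropyl ring in the cyclopropyl member, a fluorine atom in the fluoro member. On the left-hand side this group sits on C5, an atom whose bonds change, next to C7, which bears Si3. On the right-hand side it sits on C5 beside Si3, on the carbon of the new bond.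

What is compared throughout is the reaction energy at B3LYP-D3(BJ)/def2-SVP in the gas phase; the same structures, optimised at B3LYP-D3(BJ)/def2-SVP, are used for both kinds of energy, and the harmonic frequencies come from that level; for both members the reaction energy is taken between the reactant and the product, each at its lowest located minimum, right-hand side less left-hand side; reaction energies are ranked with their signs, the more negative being the lower, and not ranked at 1.0 kcal/mol or less apart; free energy is meant at 298.15 K, with each molecule as an ideal gas at 1 atm. In electronic energy, 4.4 kcal/mol is computed as the reaction energy of the cyclopropyl member, 9.3 kcal/mol as that of the fluoro member, so that the cyclopropyl member lies 4.9 kcal/mol lower. The cyclopropyl member has a reaction energy of 4.9 kcal/mol in free energy, the fluoro member one of 9.3 kcal/mol, so that the cyclopropyl member lies 4.4 kcal/mol lower. Run the fluoro member's reaction forwards and the cyclopropyl member's backwards, on paper: the energy of that exchange is the fluoro member's reaction energy less the cyclopropyl member's. The cyclopropyl member's reaction energy shifts by +0.5 kcal/mol between electronic energy and free energy; the fluoro member's shifts by 0.0 kcal/mol; the difference was +4.9 kcal/mol and becomes +4.4 kcal/mol: a change of 0.5 kcal/mol. For 127 pairs from 106 reactions of the class, signs aside, the median is 0.3 kcal/mol for a reaction energy's shift and 0.4 kcal/mol for a difference's change, and 0.7 kcal/mol bounds the change in eight pairs out of ten; ranking is possible in electronic energy for 108 pairs: in free energy the ranking comes out the same in 98, opposite in none, too close to call in 10; that count includes this pair. In the case of one more pair from this class, the difference in free energy can be put equal to the one in electronic energy, a rule that is off by 0.7 kcal/mol or less eight times out of ten; the lower member stays the lower in 98 of 108 pairs that can be ranked; single reaction energies are shifted no more than differences in this class: 0.3 kcal/mol against 0.4 kcal/mol in the median; the counts compare one setting with the other and give no verdict on the harmonic treatment. In this pair the difference changes by 0.5 kcal/mol, within the rule's 0.7 kcal/mol; in electronic energy as in free energy, the lower reaction energy belongs to the cyclopropyl member.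

How often such an estimate holds was counted on some computed cases of the class; for further cases it may hold less often.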